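Look at the two structures with me. The forecaster thought at once of a hydrogen moving from one end of a diene to the other. Here is the reactant, `C1CC1[C:5](=[CH2:8])/[CH:4]=[CH:3]\[CH3:1]`, and here is the product, `C1CC1/[C:5]([CH3:8])=[CH:4]/[CH:3]=[CH2:1]`. What can you read off the drawing? C1 is a methyl carbon attached to C3. C8 is a methylene carbon attached to C5, and C5 also carries the cyclopropyl group. H1 starts on C1 and ends on C8. So H1-C1 breaks and H1-C8 forms. In the drawing C1-C3 rises to a double bond and C4-C5 rises to a double bond. C3-C4 drops to a single bond and C5-C8 drops to a single bond. The three-membered ring is drawn the same on both sides of the arrow.

How did the forecaster go on from there? It reasoned that both ends are conjugated dienes and should lie close in energy. From that balance it expected a saddle point with the hydrogen about midway between its two carbons. The forecaster judged that both partial bonds to H1 would be stretched, and it expected the breaking one to be slightly the longer. The forecaster thought the cyclopropyl group would matter little to the barrier. It reasoned that the cost should come from bringing the diene into a cyclic arrangement and from the partly broken bond to hydrogen. On the position of the saddle point along the path the forecaster expected a central one.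

Now to the calculation, beginning with geometry. Where does the hydrogen start? The optimised reactant has H1-C1 at 1.10 Å at the reactant end of the path. At the saddle point you find H1-C1 at 1.43 Å at the transition state. For this bond, the forecast of 1.42 Å for H1-C1 came out 0.01 Å too short, which counts as a hit. And the other side of the hydrogen? The same structure shows H1-C8 at 1.44 Å. The forecast of 1.38 Å for H1-C8 came out 0.06 Å too short, which counts as a hit. Once the transfer is over, the calculation has H1-C8 at 1.10 Å at the product end of the path.

Lengths are one way of asking how far a bond has come; bond orders are another. A word on definitions: the bond orders are of Wiberg's kind, in the IAO basis and the charges are IAO charges, at B3LYP-D3(BJ)/def2-SVP. Around the hydrogen the computed structure carries an H1-C1 bond order of 0.47 at the transition state and an H1-C8 bond order of 0.46. What about the carbon chain? Along it you meet a C1-C3 bond order of 1.37, a C3-C4 bond order of 1.48 and a C4-C5 bond order of 1.40. The chain closes with a C5-C8 bond order of 1.35. Turned into progress, H1-C1 has made 51% of its change in bond order, and H1-C8 has made 48% of its change in bond order. As for the course of the whole path, the path runs in one stage, and along the path H1-C1 and H1-C8 change together. On the place of the saddle point, the blind forecast that the transition state would be central holds: the saddle point is central.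

Does the hydrogen pick up charge on the way? The calculation has H1 with a charge of 0.14 e at the reactant end of the path and H1 with a charge of 0.15 e at the transition state.

That leaves the energies, and you need the convention before you hear any of them: the level is ωB97M-V/def2-TZVP//B3LYP-D3(BJ)/def2-SVP in the gas phase and the energies are given in free energy (harmonic, 1 M), unless something else is named; a barrier is counted from the minimum at the reactant end of the path. How do the two ends compare? Between the two dienes there is a reaction energy in free energy (harmonic, 1 M) between the minima at the two ends of the path at ωB97M-V/def2-TZVP//B3LYP-D3(BJ)/def2-SVP in the gas phase that comes to 0.5 kcal/mol. Does a surrounding medium touch the barrier? In one test, going from the gas phase to the SMD (solvation model based on density) continuum model of toluene at B3LYP-D3(BJ)/def2-SVP, in electronic energy, moves the barrier, counted from the reactant at its lowest located minimum, by 0.5 kcal/mol, which counts as about the same. In another, going from the gas phase to the SMD (solvation model based on density) continuum model of acetonitrile at B3LYP-D3(BJ)/def2-SVP, in electronic energy, moves the barrier, counted from the reactant at its lowest located minimum, by 0.6 kcal/mol, which counts as about the same. How high is the climb itself? With a second functional you get a 35.0 kcal/mol barrier in free energy (harmonic, 1 M) above the minimum at the reactant end of the path at ωB97X-D/def2-TZVP//B3LYP-D3(BJ)/def2-SVP in the gas phase. Then comes a 35.4 kcal/mol barrier in free energy (harmonic, 1 M) above the minimum at the reactant end of the path at ωB97M-V/def2-TZVP//B3LYP-D3(BJ)/def2-SVP in the gas phase. The result for the height: the blind forecast of 36.0 kcal/mol for the barrier in free energy (harmonic, 1 M) above the minimum at the reactant end of the path at ωB97M-V/def2-TZVP//B3LYP-D3(BJ)/def2-SVP in the gas phase came out 0.6 kcal/mol too high, which counts as a hit.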